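`C[O:2][C:7](=O)N[CH:4](C)C>>C[C:4]1(C)N[C:7]1=O.C[OH:2]`. What changes in this step is this: a carbon-carbon bond forms, a hydrogen-oxygen bond forms, a carbon-hydrogen bond breaks and a carbon-oxygen bond breaks; the class of this step holds steps that start from one molecule, taken from two public data sets and computed anew, that share one pattern of such changes with it. Membership goes by the changing bonds and by which of them share an atom, not by what else the molecule bears; the largest member has 10 non-hydrogen atoms.

Two bonds have to be made, C4-C7 and O2-H4, and two have to be broken, C4-H4 and C7-O2. The starting material `C[O:2][C:7](=O)N[CH:4](C)C` is the methyl carbamate of isopropylamine. Its carbonyl carbon C7 carries the doubly bonded oxygen, the methoxy oxygen O2 and a nitrogen, and that nitrogen carries one hydrogen and the isopropyl group. C4 is the isopropyl carbon joined to the nitrogen; it also bears two methyl groups and the hydrogen H4. O2 bears a methyl group and C7. C4 and C7 are both joined to the same nitrogen, with no bond between them in the starting material. New in the product `C[C:4]1(C)N[C:7]1=O` is a ring of three atoms, an aziridinone made up of C4, C7 and the nitrogen; C4 now bears C7 in place of H4, and C7 bears C4 in place of O2. The second product, `C[OH:2]`, is methanol, with the former H4 on O2. At the saddle point the reacting atoms C4, C7, O2 and H4 form a ring of four atoms.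

In this class one molecule passes through the saddle point; its barriers here are measured from the minimum at the reactant end of the path, at B3LYP-D3(BJ)/def2-SVP, gas phase, on that level's own geometries and harmonic frequencies. Zero-point energy is what a molecule's vibrations keep at absolute zero; a barrier takes in its change from starting point to saddle point. This step has an electronic barrier of 97.6 kcal/mol; with zero-point energy it stands at 92.1 kcal/mol: a correction of -5.5 kcal/mol. Among 34 steps of this class the correction runs from -6.7 kcal/mol to -3.9 kcal/mol in four cases of five, with -5.5 kcal/mol as its median; the step told here lies inside that range. On a further step of the class take 5.5 kcal/mol off the electronic barrier and keep a margin of 1.6 kcal/mol: that held in at least four of five counted steps. Here: 92.1 kcal/mol with the median correction, 92.1 kcal/mol by the calculation: 0.0 kcal/mol apart, inside the margin.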